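In `COC(=O)c1ccc([C:2]2=[CH:6][CH2:4]C[CH2:5]2)cc1>>COC(=O)c1ccc([C:2]2=[CH:5]C[CH:4]=[CH:6]2)cc1.[H][H]` the new bond H4-H5 forms, H4-C4 breaks and C5-H5 breaks. The step drawn here, read from left to right, is a loss of dihydrogen from a five-membered ring (a 1,4-elimination across the ring).

The reactant `COC(=O)c1ccc([C:2]2=[CH:6][CH2:4]C[CH2:5]2)cc1` is a cyclopentene joined through its alkene carbon C2 to a benzene ring, and that benzene ring carries a methyl ester group para to C2. Read around the five-membered ring, the atoms are C2, C6, C4, an unlabelled methylene carbon and C5, with C5 bonded in turn to C2. The drawn double bond lies between C2 and C6. C6 carries one hydrogen, and C2 carries none, its third neighbour being the aryl ring. C4 and C5 are methylene carbons with two hydrogens each: H4 is one of the pair on C4, and H5 is one of the pair on C5. C4 stands next to C6, and C5 stands next to C2, so both are allylic positions. Both are also bonded to the unlabelled methylene carbon, which keeps its two hydrogens.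

The two departing hydrogens leave as `[H][H]`, the molecule built from H4 and H5. Three bonds of the ring change their order in the same step. C4-C6 rises to a double bond, C2-C5 rises to a double bond, and C6-C2 drops to a single bond. The ring product `COC(=O)c1ccc([C:2]2=[CH:5]C[CH:4]=[CH:6]2)cc1` is a cyclopentadiene, with double bonds between C2 and C5 and between C4 and C6, linked through the single bond between C2 and C6. The unlabelled methylene carbon is the one saturated atom of this ring. C4, C5 and C6 each bear one hydrogen in the product. The aryl ring stays on C2, now an inner carbon of the diene, and the ester group stays para to C2. The one group on the reacting atoms other than hydrogen and ring carbons is the aryl ring on C2.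

At B3LYP-D3(BJ)/def2-SVP in the gas phase: electronic energies, counted from the minimum at the reactant end of the path; a bond's progress is the share made of its change in Wiberg bond order between the path's two ends. This step's barrier is 61.1 kcal/mol and its reaction energy +32.1 kcal/mol. The saddle point in numbers: H4-H5 0.98 Å (bond order 0.49), H4-C4 1.59 Å (bond order 0.38) and C5-H5 1.56 Å (bond order 0.40). On the mean the three forming and breaking bonds have come 55% of their way at the saddle point; the 128 steps of its class computed alike show a median of 47%, eight of ten between 45% and 55%: this step lies at the upper edge of that span, within a point of its end. These steps split at their median reaction energy, +10.1 kcal/mol: the less uphill half has its saddle points at a median of 45%, the other half at 48%: in this class the bonds have come less far at the saddle points of the less uphill steps; this step is of the more uphill half. Its class beside two others computed alike, in the order of their median reaction energies; each gives that median and the median of how far the bonds have come at the saddle points: a retro-Diels-Alder loss of dinitrogen from the bicyclic adduct of an azine and an alkene, 196 steps: -35.2 kcal/mol, 39%; a 6 pi electrocyclic ring closure, 174 steps: -22.7 kcal/mol, 40%; this step's class, 128 steps: +10.1 kcal/mol, 47%. Within 8 points of the median of this step's class: there lie eight of ten or more of its steps, and so much a next step of the class has to allow for; less far the less uphill that next step is.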